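Looking at `[CH2:1]=[N+:4]=[N-:5]` and `[CH2:3]=[C:6](SC)C(=O)OC`, the forecaster thought of a dipolar cycloaddition in which a three-atom unit closes onto a carbon-carbon double bond. The drawn structures give the bookkeeping. C1 is the methylene end of the three-atom unit and N5 is its other end, with N4 between them. C6 is the alkene carbon that carries both the ester group and the methylthio group, and C3 is the plain methylene end of the alkene. C1-C6 forms and N5-C3 forms, and the product `COC(=O)C1(SC)CN=NC1` is a five-membered ring with a nitrogen-nitrogen double bond.

Notes on the forecast, kept short. The forecaster reasoned that the carbon end of the dipole would rather go to the unsubstituted alkene carbon, so this pairing should be the electronically weaker one. It reasoned that the ester and the sulfur on C6 could stabilise whatever character develops there, so the bond to C6 should be the longer of the two new contacts at the saddle point. The nitrogen contact to the methylene end was expected to be the tighter one. For the height, the forecaster thought that the reversed pairing and the sulfur substituent should push the barrier somewhat above what an ordinary acrylate would show. The forecaster assumed that a complex of the two molecules would sit somewhat below the free molecules, and that the barrier should be counted from there. The forecaster argued that the ring closure should release a lot of energy, so the saddle point should come early with both new bonds still long.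

Now the calculation, item by item. Names to keep straight: partner A is `[CH2:1]=[N+:4]=[N-:5]`, which bears C1, N4 and N5, and partner B is `[CH2:3]=[C:6](SC)C(=O)OC`, which bears C3 and C6. The reacting atoms form a ring of five atoms at the saddle point, and the ester carbonyl group is s-cis to the reacting C6-C3 double bond. On the course of the path, the path has a single stage, and along the path N5-C3 and C1-C6 change together. The saddle point is identified by a single imaginary frequency of 434i cm-1.

Geometry next, starting with the carbon-carbon contact. The optimised saddle point has C1-C6 at 2.27 Å at the transition state. On that distance, the forecast of 2.45 Å for C1-C6 came out 0.18 Å too long. The nitrogen-carbon contact is found with N5-C3 at 2.12 Å. The forecast of 2.20 Å for N5-C3 came out 0.08 Å too long, which counts as a hit. For reference, the ring once closed shows C1-C6 at 1.54 Å at the product end of the path and N5-C3 at 1.48 Å.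

How far have the bonds come? A convention for myself: by bond order is meant the Wiberg bond order in the IAO basis, by charge the IAO charge, at B3LYP-D3(BJ)/def2-SVP. In these terms C1-C6 has made 33% of its change in bond order at the transition state, and N5-C3 has made 39% of its change in bond order. As a single figure, the two forming bonds have made 36% of their change in bond order on average. The alkene bond is caught with a C6-C3 bond order of 1.49, and the dipole shows a C1-N4 bond order of 1.33 and an N4-N5 bond order of 2.25. Where the saddle point sits along the path: the blind forecast that the transition state would be early holds: the saddle point is early.

Charge flow, for later use: partner A has given up 0.15 e of charge at the transition state. As for the frontier orbitals, the gap from the HOMO of partner A to the LUMO of partner B at B3LYP-D3(BJ)/def2-SVP, 4.6 eV, and the gap from the HOMO of partner B to the LUMO of partner A at B3LYP-D3(BJ)/def2-SVP, 4.7 eV, are about the same.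

What does it cost to bend each molecule into shape? Convention for energies: barriers are counted from the complex of the two partners; unless something else is named they are given in electronic energy, in the gas phase, at ωB97M-V/def2-TZVP//B3LYP-D3(BJ)/def2-SVP. For the bending itself, the electronic distortion energy of partner B at B3LYP-D3(BJ)/def2-SVP in the gas phase, 9.2 kcal/mol, is smaller than that of partner A, 20.0 kcal/mol. Against that cost stands an electronic interaction energy of -20.1 kcal/mol between the two distorted partners at the transition state at B3LYP-D3(BJ)/def2-SVP in the gas phase.

The energy released over the step appears as a reaction energy in electronic energy between the minima at the two ends of the path at ωB97M-V/def2-TZVP//B3LYP-D3(BJ)/def2-SVP in the gas phase that comes to -33.4 kcal/mol. Finally the height of the saddle point, which comes out as a barrier of 16.1 kcal/mol in electronic energy above the complex of the two partners at ωB97M-V/def2-TZVP//B3LYP-D3(BJ)/def2-SVP in the gas phase. Against this value, the blind forecast of 15.0 kcal/mol for the barrier in electronic energy above the complex of the two partners at ωB97M-V/def2-TZVP//B3LYP-D3(BJ)/def2-SVP in the gas phase came out 1.1 kcal/mol too low, which counts as a hit.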